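`O=C[c:4]1o[n:1][c:8](O)[cH:9]1`

A formyl group sits on C4, a hydroxyl group on C8 and one hydrogen on C9 in the reaction as drawn: `O=C[c:4]1o[n:1][c:8](O)[cH:9]1>>O=C[C:4]12O[N:1]1[C:8](O)=[CH:9]2`.

A carbon-nitrogen bond forms, an aromatic carbon-carbon bond becomes a double bond, an aromatic carbon-carbon bond becomes a single bond, an aromatic carbon-nitrogen bond becomes a single bond, an aromatic carbon-oxygen bond becomes a single bond and an aromatic nitrogen-oxygen bond becomes a single bond: this pattern the step shares with the other members of its class, steps that start from one molecule, all from two public data sets, all recomputed at one level.

In the steps of one class the same bonds change and the same ones share an atom; the members have at most 10 non-hydrogen atoms.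

Which ring carries these groups? The reactant is an isoxazole, a five-membered ring that runs from C4 through the ring oxygen to N1, then through C8 and C9 back to C4. N1 bears no hydrogen and no substituent. Its two ring neighbours are the oxygen and C8.

Which bonds change? C4 and N1 have the ring oxygen as a shared neighbour, and the C4-N1 bond forms between them. C4-C9 drops to a single bond, C8-C9 rises to a double bond, and C8-N1 drops to a single bond.

What is new in the product? The product is bicyclic: a three-membered ring and a four-membered ring share one bond. That shared bond is C4-N1. The oxygen is the third atom of the three-membered ring, and the four-membered ring contains the C8-C9 double bond. C4 now bears the formyl group, the oxygen, C9 and N1, while N1 bears C4, C8 and the oxygen. The double bond has the hydroxyl group at C8 and the hydrogen at C9.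

Measured from the minimum at the reactant end of the path, the two barriers share one level, B3LYP-D3(BJ)/def2-SVP in the gas phase, which also gave geometries and harmonic frequencies; in this class one molecule passes through the saddle point.

At absolute zero the vibrations still hold energy, the zero-point energy; its change up to the saddle point corrects the electronic barrier.

This step's barrier is 99.1 kcal/mol in electronic energy and 95.7 kcal/mol with zero-point energy: a correction of -3.4 kcal/mol.

32 steps counted for the class: a median correction of -3.2 kcal/mol, four in five between -3.6 kcal/mol and -2.5 kcal/mol; this step's correction lies inside that range.

To estimate a further step of this class, take 3.2 kcal/mol off its electronic barrier and expect to be within 0.7 kcal/mol, as for at least four in five counted steps.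

99.1 kcal/mol less 3.2 kcal/mol leaves 95.9 kcal/mol; computed: 95.7 kcal/mol; the gap, 0.2 kcal/mol, lies inside the margin.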